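Two bonds have to be made in `FC(F)(F)[C:4]#[N+:6][N-:2]c1ccccc1.[CH2:5]=[O:8]>>FC(F)(F)[C:4]1=[N:6][N:2](c2ccccc2)[CH2:5][O:8]1`: C4-O8 and N2-C5. Neither side of the drawing shows a bond lost outright. O8-C5 drops to a single bond, and C4-N6, drawn triple on the left, is drawn double on the right. C4 carries the trifluoromethyl group throughout, and N2 carries the phenyl ring. The product is a ring of five atoms, closed by the two new bonds through C4, N6, N2, C5 and O8.

As drawn, from left to right, this step is a 1,3-dipolar cycloaddition of a nitrile imine to a carbonyl group.

The saddle point and the minima on both sides were optimised at B3LYP-D3(BJ)/def2-SVP, and at the saddle point the reacting atoms form a ring of five atoms. Every other level discussed here is a single point on those optimised geometries. Unless something else is named, an energy here is an electronic energy at B3LYP-D3(BJ)/def2-SVP in the gas phase, and a barrier is counted from the separated molecules. Two questions are open for this one saddle point. How high is the barrier at each level? How far does the number differ from one level to another?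

The differences come first, one single point at a time, each set against the level of the optimisation. In the computed series, in electronic energy in the gas phase, the change from B3LYP-D3(BJ)/def2-SVP to B3LYP/def2-SVP//B3LYP-D3(BJ)/def2-SVP raises the barrier, counted from the separated molecules, by 4.3 kcal/mol. For the second single point, in electronic energy in the gas phase, the change from B3LYP-D3(BJ)/def2-SVP to M06-2X/6-31G(d)//B3LYP-D3(BJ)/def2-SVP raises the barrier, counted from the separated molecules, by 2.4 kcal/mol. The third single point comes next: in electronic energy in the gas phase, the change from B3LYP-D3(BJ)/def2-SVP to ωB97X-D/def2-SVP//B3LYP-D3(BJ)/def2-SVP raises the barrier, counted from the separated molecules, by 2.5 kcal/mol. With the fourth, in electronic energy in the gas phase, the change from B3LYP-D3(BJ)/def2-SVP to ωB97X-D/6-311+G(d,p)//B3LYP-D3(BJ)/def2-SVP raises the barrier, counted from the separated molecules, by 4.1 kcal/mol.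

Now the barriers themselves, in the same order. The calculation starts from a barrier of 2.7 kcal/mol in electronic energy above the separated molecules at B3LYP-D3(BJ)/def2-SVP in the gas phase. The first single point gives a barrier of 7.0 kcal/mol in electronic energy above the separated molecules at B3LYP/def2-SVP//B3LYP-D3(BJ)/def2-SVP in the gas phase. The second stands at a barrier of 5.1 kcal/mol in electronic energy above the separated molecules at M06-2X/6-31G(d)//B3LYP-D3(BJ)/def2-SVP in the gas phase. The third comes out as a barrier of 5.2 kcal/mol in electronic energy above the separated molecules at ωB97X-D/def2-SVP//B3LYP-D3(BJ)/def2-SVP in the gas phase. The fourth comes out as a barrier of 6.8 kcal/mol in electronic energy above the separated molecules at ωB97X-D/6-311+G(d,p)//B3LYP-D3(BJ)/def2-SVP in the gas phase.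

A further question concerns the two ends of the step: what separates the reactants from the ring? The optimised minima carry a reaction energy of -55.7 kcal/mol in electronic energy between the separate, relaxed molecules of the two sides at B3LYP-D3(BJ)/def2-SVP in the gas phase. The first single point on them yields a reaction energy of -51.4 kcal/mol in electronic energy between the separate, relaxed molecules of the two sides at B3LYP/def2-SVP//B3LYP-D3(BJ)/def2-SVP in the gas phase. The second yields a reaction energy of -64.8 kcal/mol in electronic energy between the separate, relaxed molecules of the two sides at M06-2X/6-31G(d)//B3LYP-D3(BJ)/def2-SVP in the gas phase. The third stands at a reaction energy of -64.1 kcal/mol in electronic energy between the separate, relaxed molecules of the two sides at ωB97X-D/def2-SVP//B3LYP-D3(BJ)/def2-SVP in the gas phase. The series closes with a reaction energy of -58.3 kcal/mol in electronic energy between the separate, relaxed molecules of the two sides at ωB97X-D/6-311+G(d,p)//B3LYP-D3(BJ)/def2-SVP in the gas phase.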